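On seeing the two structures, the forecaster thought of a ring closure in a single step, with a four-carbon chain closing onto the carbon-carbon double bond of the aldehyde. The drawn structures set the frame. In `Br/[CH:2]=[CH:6]/[CH:8]=[CH2:1].O=C[CH:5]=[CH2:3]>>O=C[C@H:5]1[C@H:2](Br)[CH:6]=[CH:8][CH2:1][CH2:3]1` the chain runs from the methylene end C1 through C8 and C6 to C2, which bears the bromine. The other molecule offers its terminal methylene C3 and the carbon C5, which is joined to the aldehyde carbon. In the product the new bonds C1-C3 and C2-C5 close a six-membered ring, and the bromine and the aldehyde group stand on neighbouring ring carbons. To fix the names used below, partner A is `[CH2:1]=[CH:8]/[CH:6]=[CH:2]/Br`, which bears C1, C2, C6 and C8, and partner B is `[CH2:3]=[CH:5]C=O`, which bears C3 and C5.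

The forecaster reasoned that the aldehyde group would leave its double bond short of electrons, so that electrons should flow from the chain into that double bond. It reasoned that the strongest pairing would join the chain end remote from the bromine to the alkene carbon remote from the carbonyl group. The contact between C1 and C3 was therefore expected to be the shorter of the two. The forecaster judged the bromine-bearing carbon to be the weaker giving end and the carbon next to the carbonyl group the weaker receiving end, so that the contact between C2 and C5 should stay longer. The bromine was expected to lengthen that contact somewhat further and to raise the barrier slightly above that of the unsubstituted parent. The forecaster pictured both new bonds as still distant from their final lengths, with the ring carbons only beginning to pyramidalise, and so it expected an early transition state.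

The optimised saddle point is the exo arrangement, in which the aldehyde's carbonyl group lies s-cis to the C3-C5 double bond and the reacting atoms form a ring of six atoms. Geometry comes before energy here. At one end of the chain the calculation finds a C1-C3 distance of 2.04 Å at the transition state, to be set against a C1-C3 distance of 1.53 Å at the product end of the path. On this contact, the blind forecast of 2.15 Å for C1-C3 at the transition state was 0.11 Å too long, which counts as a hit. At the bromine-bearing end the same structure has a C2-C5 distance of 2.57 Å, and this bond too ends with a C2-C5 distance of 1.53 Å at the product end of the path. The blind forecast of 2.40 Å for C2-C5 at the transition state was 0.17 Å too short.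

How far the bonding itself has come is a separate question from distance, and it needs a convention: charges are IAO charges and bond orders are Wiberg bond orders in the IAO basis, at B3LYP-D3(BJ)/def2-SVP. By that measure C1-C3 stands at 46% of its change in bond order at the transition state, while C2-C5 stands at 22% of its change in bond order. Within the chain the computed structure shows C1-C8 with a bond order of 1.44, C8-C6 with a bond order of 1.35 and C6-C2 with a bond order of 1.55. Over the pair of new bonds, on average the two forming bonds stand at 34% of their change in bond order. Regarding the place of the saddle point on the path, the blind forecast that the transition state would be early holds: the transition state is early.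

The height of the barrier remains. For the energies, barriers are counted from the separated molecules; unless something else is named they are given in electronic energy, in the gas phase, at ωB97M-V/def2-TZVP//B3LYP-D3(BJ)/def2-SVP. The value depends on the functional and basis set applied to the one fixed geometry: the barrier in electronic energy above the separated molecules in the gas phase, always with the saddle point and the minima on both sides as optimised at B3LYP-D3(BJ)/def2-SVP, comes to 9.6 kcal/mol at B3LYP-D3(BJ)/def2-SVP, 12.3 kcal/mol at M06-2X/6-31G(d), 7.8 kcal/mol at PBE0-D3(BJ)/def2-SVP, 10.6 kcal/mol at PBE0-D3(BJ)/def2-TZVP and 17.2 kcal/mol at ωB97M-V/def2-TZVP. As to this final value, the blind forecast of 19.0 kcal/mol for the barrier in electronic energy above the separated molecules at ωB97M-V/def2-TZVP//B3LYP-D3(BJ)/def2-SVP in the gas phase was 1.8 kcal/mol too high, which counts as a hit.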